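The reaction as drawn begins from two separate molecules: `O=C1CC[N+:9](=[CH2:4])[N-:1]1.Brc1ccc([C:8]#[CH:5])cc1>>O=C1CC[N:9]2[CH2:4][CH:5]=[C:8](c3ccc(Br)cc3)[N:1]12`. The step drawn here, read from left to right, is a 1,3-dipolar cycloaddition of an azomethine imine to an alkyne.

One partner, `[CH2:4]=[N+:9]1CCC(=O)[N-:1]1`, is built on a five-membered ring that holds two nitrogens, two methylene carbons and a carbonyl carbon. In this ring N1 carries the formal negative charge and is bonded to the carbonyl carbon and to N9. N9 carries the formal positive charge and a double bond to C4, a methylene carbon outside the ring. The other partner, `[CH:5]#[C:8]c1ccc(Br)cc1`, is a terminal alkyne: C5 carries the hydrogen, and C8 carries the bromophenyl group, with the bromine para to the alkyne. The product, `O=C1CCN2CC=C(c3ccc(Br)cc3)N12`, has two five-membered rings that share the nitrogen-nitrogen bond.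

Two bonds form. C4-C5 joins the methylene carbon to the terminal alkyne carbon, and N1-C8 joins the negatively charged nitrogen to the alkyne carbon that bears the aryl group. The new ring holds N1, N9, C4, C5 and C8. C4-N9 drops to a single bond, and C5-C8, drawn triple on the left, is drawn double on the right. On the right, N1 and N9 are drawn uncharged. The carbonyl group and the bromophenyl group are drawn alike on both sides.

Throughout, the level is B3LYP-D3(BJ)/def2-SVP in the gas phase, the energies are given in electronic energy and a barrier is counted from the complex of the two partners, unless something else is named. Likewise, by bond order is meant the Wiberg bond order in the IAO basis, by charge the IAO charge.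

On the climb, the atoms to look at are C4 and C5, and with them N1 and C8. 24% into the stretch of the path in which the bonds change, the electronic energy at B3LYP-D3(BJ)/def2-SVP in the gas phase stands at 13.8 kcal/mol above the complex of the two partners; C4-C5 is 2.19 Å long (bond order 0.29), N1-C8 is 2.57 Å long (0.14).

Where does the transition state lie? The transition state lies at 29% of the stretch of the path in which the bonds change. The computed climb to that transition state is a barrier of 14.1 kcal/mol in electronic energy above the complex of the two partners at B3LYP-D3(BJ)/def2-SVP in the gas phase. Beside it stands a barrier of 18.0 kcal/mol in electronic energy above the complex of the two partners at ωB97M-V/def2-TZVP//B3LYP-D3(BJ)/def2-SVP in the gas phase.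

Which of the two new bonds is further along at the transition state? C4-C5 is further along than N1-C8 at the transition state. How far have the two forming bonds come there on average? Early or late is judged here by the bond orders: on average the two forming bonds have come 26% of their way at the transition state (early under 40%, late over 60%), which makes it early; the place on the way, in per cent of the stretch, is a second measure.

Do C4-C5 and N1-C8 change together or one after the other? Along the path C4-C5 changes before N1-C8. Along the stretch, C4-C5 reaches half of its change at 35% of the stretch of the path in which the bonds change, and N1-C8 reaches half of its change at 68% of that stretch. Along the path the bonds change in one stage.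

The atoms to look at next are again C4 and C5, beside N1 and C8. 48% into the stretch of the path in which the bonds change, the electronic energy at B3LYP-D3(BJ)/def2-SVP in the gas phase stands at 5.9 kcal/mol above the complex of the two partners; C4-C5 is 1.73 Å long (bond order 0.78), N1-C8 is 2.39 Å long (0.32).

The path goes on beyond the point at 48% of that stretch: the energy there is still 54.9 kcal/mol above the minimum at the product end of the path. The calculation assigns the step a -49.0 kcal/mol reaction energy in electronic energy between the minima at the two ends of the path at B3LYP-D3(BJ)/def2-SVP in the gas phase.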